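`C[C:2]1(C)[O:4][CH:3]=[C:7]1c1ccco1>>C[C:2](C)=[C:7](c1ccco1)[CH:3]=[O:4]`

`CCC(=O)[C:7]1=[CH:3][O:4][C:2]1(C)C>>CCC(=O)[C:7]([CH:3]=[O:4])=[C:2](C)C`

The two reactions shown share their class: either one, taken from left to right as drawn, is a four-electron ring opening of a 2H-oxete.

Both reactions have the same frame on each side, and the same labelled atoms carry the change. Each left-hand side is a four-membered ring of one oxygen and three carbons, with one double bond inside the ring and a pair of methyl groups on one ring carbon. In the labels, the ring atoms in order are O4, C3, C7 and C2, the methyl groups stand on C2, and the ring double bond is C3-C7. Each right-hand side is an open chain in which that ring is gone, with an aldehyde group at C3. O4-C2 breaks. O4-C3 rises to a double bond, C7-C2 rises to a double bond, and C3-C7 drops to a single bond. The one group that is changed is the group on C7: a furan ring, joined through its carbon next to the furan oxygen, in the 2-furyl member, and a propanoyl group, joined through its carbonyl carbon, in the propanoyl member. On both sides of each reaction that group sits directly on C7, an atom whose bonds change.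

Structures are not part of the comparison: reactants and products are those optimised at B3LYP-D3(BJ)/def2-SVP for both levels; reaction energies are ranked with their signs, the more negative being the lower, and not ranked at 1.0 kcal/mol or less apart; both reaction energies are defined alike: the difference between the reactant and the product, each at its lowest located minimum, with the left-hand side subtracted; the four reaction energies are electronic energies, computed for the gas phase.

The reaction energies at B3LYP-D3(BJ)/def2-SVP are -19.8 kcal/mol (the 2-furyl member) and -16.0 kcal/mol (the propanoyl member), so that the 2-furyl member lies 3.8 kcal/mol lower.

At B3LYP-D3(BJ)/def2-TZVP the reaction energy of the 2-furyl member is -20.2 kcal/mol and that of the propanoyl member -16.6 kcal/mol; the two differ by 3.6 kcal/mol, with the 2-furyl member the lower.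

On paper, the propanoyl member's reaction forwards and the 2-furyl member's backwards add up to an exchange, whose energy is the propanoyl member's reaction energy less the 2-furyl member's.

The step from B3LYP-D3(BJ)/def2-SVP to B3LYP-D3(BJ)/def2-TZVP changes the reaction energy of the 2-furyl member by -0.4 kcal/mol and that of the propanoyl member by -0.6 kcal/mol; the difference was +3.8 kcal/mol and becomes +3.6 kcal/mol: a change of 0.2 kcal/mol.

For this class the count runs over 368 pairs, which draw on 264 reactions: by size, reaction energies shift by 0.9 kcal/mol in the median and differences change by 0.6 kcal/mol; eight in ten differences change by no more than 1.2 kcal/mol; a lower member can be named at B3LYP-D3(BJ)/def2-SVP in 303 pairs: at B3LYP-D3(BJ)/def2-TZVP the same member is lower in 286, the other in none, and the call is too close in 17; this pair is part of that count.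

Looking ahead to the next pair of this class, take the difference at B3LYP-D3(BJ)/def2-TZVP to be its value at B3LYP-D3(BJ)/def2-SVP: within 1.2 kcal/mol of that value eight times out of ten; the lower member stays the lower in 286 of 303 pairs that can be ranked; single reaction energies are shifted more, but less than twice as much: 0.9 kcal/mol against 0.6 kcal/mol in the median; agreement between the two settings is counted; the accuracy of either level is a separate matter.

Carried over unchanged, this pair's difference would be off by 0.2 kcal/mol, within the 1.2 kcal/mol allowed; the 2-furyl member stays the lower member, at B3LYP-D3(BJ)/def2-SVP and at B3LYP-D3(BJ)/def2-TZVP.

How often such an estimate holds was counted on some computed cases of the class; for further cases it may hold less often.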